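Start with what sits on and next to the reacting atoms in the drawing: `Fc1cccc(-c2cccc[c:1]2[N+:3]#[C-:7])c1>>Fc1cccc(-c2cccc[c:1]2[C:7]#[N:3])c1`. The step drawn here, read from left to right, is a rearrangement of an isocyanide to a nitrile.

The molecule on the left is a biaryl: two benzene rings joined by a single carbon-carbon bond. One ring carries a fluorine atom, meta to that link, and holds none of the reacting atoms. The other ring carries the isocyanide group on C1, and C1 is the ring carbon directly beside the one that bears the fluorinated ring. As drawn, C1 has three neighbours: N3, that substituted ring carbon, and a ring carbon carrying a hydrogen. The group on C1 consists of two atoms, N3 and C7, joined by a triple bond. N3 is the atom bound to the ring, and it bears a formal plus charge. C7 is the outer end, bound to N3 alone, and it bears a formal minus charge. The two charges stand on neighbouring atoms, and the molecule as a whole is neutral.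

Two bonds change, and both of them end at C1: C1-N3 breaks and C1-C7 forms. Both rings stay closed, the link between them stays in place, and N3 and C7 are joined by a triple bond on both sides of the arrow. The product carries a cyano group on C1: the new bond joins C1 to C7, C7 now bears N3, and N3 is the outer end, with both formal charges gone.

Barriers from the reactant at its lowest located minimum, in electronic energy, in the gas phase, on geometries optimised at B3LYP-D3(BJ)/def2-SVP. -2.5 kcal/mol: by so much this step's barrier moves from B3LYP-D3(BJ)/def2-SVP, 42.2 kcal/mol, to B3LYP-D3(BJ)/def2-TZVP, 39.7 kcal/mol. Over 192 steps of the class, computed alike, that change has a median of -2.8 kcal/mol; its middle eight tenths run from -3.4 kcal/mol to -2.5 kcal/mol: this step lies at the upper edge of that span. In eight of ten or more of these steps the class's median, added to the barrier at B3LYP-D3(BJ)/def2-SVP, gave the barrier at B3LYP-D3(BJ)/def2-TZVP to within 0.6 kcal/mol: on a next step of the class computed alike allow for that much. For this step too the sum came within the allowance: 39.4 kcal/mol, 0.3 kcal/mol from its barrier at B3LYP-D3(BJ)/def2-TZVP.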